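What sits on the atoms that have to react in `CC(=O)O/[CH:4]=[CH:1]/[CH:3]=[CH2:6].O=C[C:7](F)=[CH2:8]>>CC(=O)O[C@H:4]1[CH:1]=[CH:3][CH2:6][CH2:8][C@@:7]1(F)C=O`? C4 carries the ester oxygen, and C6 at the other end of the chain is a methylene end. In the second partner, C7 carries a fluorine and a formyl group, and C8 is a methylene end. As drawn, from left to right, this step is a Diels-Alder reaction. Two bonds form, C6-C8 and C4-C7. C1-C3 rises to a double bond, while C6-C3, C1-C4 and C8-C7 each drop to a single bond.

What should these groups do to the height of the barrier? The forecaster reasoned that the oxygen on C4 should push electron density towards C6. It reasoned that the formyl group and the fluorine on C7 should make C8 the electron-poor site. The forecaster concluded that both polarisations should bring the barrier below that of an unsubstituted diene and alkene. The forecaster judged the step strongly downhill because two pi bonds would give way to two sigma bonds and a ring. It thought that fluorine and the formyl group should gain from settling onto a saturated carbon, but it was mistaken about the formyl group, which loses its conjugation with the alkene. The forecaster expected the new quaternary centre to hold back part of that gain.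

A height needs a zero, so that comes first. Unless something else is named, barriers are counted from the separated molecules and given in electronic energy, in the gas phase, at ωB97M-V/def2-TZVP//B3LYP-D3(BJ)/def2-SVP. For this saddle point the calculation finds a barrier of 16.9 kcal/mol in electronic energy above the separated molecules at ωB97M-V/def2-TZVP//B3LYP-D3(BJ)/def2-SVP in the gas phase. The blind forecast of 14.5 kcal/mol for the barrier in electronic energy above the separated molecules at ωB97M-V/def2-TZVP//B3LYP-D3(BJ)/def2-SVP in the gas phase was 2.4 kcal/mol too low.

Which other zero is there? The partners form a complex at the reactant end of the path. The calculation then reports a barrier of 18.8 kcal/mol in electronic energy above the complex of the two partners at ωB97M-V/def2-TZVP//B3LYP-D3(BJ)/def2-SVP in the gas phase. How far apart do the two zeros lie? Counted from the complex of the two partners the barrier in electronic energy at B3LYP-D3(BJ)/def2-SVP in the gas phase is 4.1 kcal/mol higher than counted from the separated molecules. Keep basis-set superposition in mind: with a double-zeta basis, partners that sit close use each other's basis functions, so the complex and the saddle point both come out a few kcal/mol too low relative to the separated molecules.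

A sceptic asks next what depends on the method. The structures stay fixed, and only the energy evaluated on them is new. With the saddle point and the minima on both sides kept as optimised at B3LYP-D3(BJ)/def2-SVP, the barrier in electronic energy above the separated molecules in the gas phase comes to 8.5 kcal/mol at B3LYP-D3(BJ)/def2-SVP, 15.3 kcal/mol at ωB97X-D/6-311+G(d,p), 13.1 kcal/mol at ωB97X-D/def2-SVP and 16.9 kcal/mol at ωB97M-V/def2-TZVP. Going from B3LYP-D3(BJ)/def2-SVP to ωB97X-D/6-311+G(d,p)//B3LYP-D3(BJ)/def2-SVP, in electronic energy in the gas phase, raises the barrier, counted from the separated molecules, by 6.8 kcal/mol. Likewise, going from B3LYP-D3(BJ)/def2-SVP to ωB97X-D/def2-SVP//B3LYP-D3(BJ)/def2-SVP, in electronic energy in the gas phase, raises the barrier, counted from the separated molecules, by 4.6 kcal/mol.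

And what does a surrounding medium do? At B3LYP-D3(BJ)/def2-SVP, in electronic energy, a conductor-like polarizable continuum model of toluene in place of the gas phase moves the barrier, counted from the separated molecules, by 0.5 kcal/mol: the two values count as about the same. At B3LYP-D3(BJ)/def2-SVP, in electronic energy, the SMD (solvation model based on density) continuum model of toluene in place of the gas phase moves the barrier, counted from the separated molecules, by 0.9 kcal/mol: the two values count as about the same. At B3LYP-D3(BJ)/def2-SVP, in electronic energy, a conductor-like polarizable continuum model of acetonitrile in place of the gas phase lowers the barrier, counted from the separated molecules, by 1.1 kcal/mol. At B3LYP-D3(BJ)/def2-SVP, in electronic energy, the SMD (solvation model based on density) continuum model of acetonitrile in place of the gas phase lowers the barrier, counted from the separated molecules, by 1.8 kcal/mol.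

Where does the step lead? The product `CC(=O)O[C@H]1C=CCC[C@@]1(F)C=O` closes the path. The step has a -48.1 kcal/mol reaction energy in electronic energy between the separate, relaxed molecules of the two sides at ωB97M-V/def2-TZVP//B3LYP-D3(BJ)/def2-SVP in the gas phase. The path shows a -40.6 kcal/mol reaction energy in electronic energy between the minima at the two ends of the path at ωB97M-V/def2-TZVP//B3LYP-D3(BJ)/def2-SVP in the gas phase. It also shows a -35.3 kcal/mol reaction energy in electronic energy between the minima at the two ends of the path at B3LYP-D3(BJ)/def2-SVP in the gas phase. The blind forecast of -40.0 kcal/mol for the reaction energy in electronic energy between the separate, relaxed molecules of the two sides at ωB97M-V/def2-TZVP//B3LYP-D3(BJ)/def2-SVP in the gas phase was 8.1 kcal/mol too high.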